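A: Take the step as drawn: `C[C@H]1[C@](C2[C@@H]([C@](CCC=2)(C(OC)=O)C)CC1)(C)C[c:2]1[cH:8][nH]c2c1cccc2.[CH3:7]>>C[C@]1(C[C:2]2c3ccccc3N[C@@H:8]2[CH3:7])[C@@H](CC[C@H]2C1=CCC[C@]2(C)C(OC)=O)C`. C8 carries one hydrogen and sits next to the ring nitrogen, which bears a hydrogen of its own. C2, its neighbour in the five-membered ring, carries the methylene group that ties this ring to the ring system with the ester group. C2 is also bonded to a carbon of the benzene ring.

B: And C7?

A: C7 is the carbon of the methyl radical, with three hydrogens and nothing else on it.

What happens here is an attack of a small carbon radical at a ring carbon of a five-membered aromatic ring.

B: Which bonds change, then?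

A: One bond forms, C8-C7. C2-C8 becomes single. In the product, C8 bears the methyl group, its hydrogen and the nitrogen, and C2 is drawn as the radical centre.

B: That leaves two questions about the transition state. How close are C8 and C7 there, and how far has C2-C8 stretched?

A: The calculation finds a C8-C7 distance of 2.26 Å at the saddle, beside C2-C8 of length 1.39 Å in the transition state.

B: What are the lengths on the two sides for comparison?

A: The ring bond shows C2-C8 at 1.36 Å at the path's start. On the other side there is C2-C8 measuring 1.51 Å at the path's product end. The new bond has C8-C7 measuring 1.53 Å at the product end.

B: Now the energies. How high is the step?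

A: For the energies, the measure is gas-phase free energy (298 K and 1 atm, Grimme's treatment of low modes), from the isolated molecules. Energies and structures are those of a neural network potential named OrbMol v2. The addition of the methyl radical to C8 has a barrier of 17.2 kcal/mol. The path began from a single initial conformer.

B: And how do the two sides compare?

A: The calculation puts them at a reaction energy that comes to -14.0 kcal/mol between the separated, relaxed molecules of both sides. The potential aims to copy ωB97M-V in def2-TZVPD. A correction fitted to DFT on like steps raised the energy of the separated reactants by four tenths of a kcal/mol.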